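The first partner, `[H]/[N:5]=[CH:6]\C=C`, is an imine. Its carbon C6 carries one hydrogen and a vinyl group, and its nitrogen N5 carries one hydrogen. The second partner, `CC(O)[NH:9][OH:3]`, has a nitrogen, N9, bonded to a hydrogen, to the hydroxyl oxygen O3 and to a carbon that bears a methyl group and a hydroxyl group of its own. H3 is the hydrogen on O3.

Which bonds must change to reach `C=C[C@H:6]([NH2:5])[N@H+:9]([O-:3])[C@@H](C)O`? N9-C6 forms, H3-N5 forms, and O3-H3 breaks. C6-N5 drops to a single bond. As drawn, the product has a positive formal charge on N9 and a negative one on its neighbour O3.

What would one expect from the structures alone? The forecaster reasoned that the hydrogen would have to travel inside a tight cyclic arrangement, which should make the passage costly. It reasoned that the vinyl group on C6 would weaken the electrophile, and that the oxygen and the oxygen-bearing carbon on N9 would weaken the nucleophile. The forecaster thought that the separated charges of the product would find no support from a surrounding medium, so that the product should lie above the starting complex. From all this the forecaster concluded that the barrier would be high and that the transition state would be late.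

On the sequence, the forecaster pictured N9 attacking C6 at the outset, so that charge would gather on N5 and would then pull H3 away from O3. The path was therefore expected to run in two stages, a stage of nitrogen-carbon bonding and then a stage of hydrogen transfer.

Two conventions are needed to follow the path: charges are IAO charges and bond orders are Wiberg bond orders in the IAO basis, and barriers are counted from the complex of the two partners; unless something else is named they are given in electronic energy, in the gas phase, at B3LYP-D3(BJ)/def2-SVP.

Where do the three changing contacts stand on the way up? In the calculation, at 26% of the stretch of the path in which the bonds change the electronic energy at B3LYP-D3(BJ)/def2-SVP in the gas phase is 12.0 kcal/mol above the complex of the two partners, with N9-C6 at 2.22 Å (bond order 0.20), H3-N5 at 1.48 Å (0.25), O3-H3 at 1.03 Å (0.63).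

How high is the top? The saddle point has a barrier in electronic energy above the complex of the two partners at B3LYP-D3(BJ)/def2-SVP in the gas phase that comes to 15.7 kcal/mol. A single-point energy on the same geometry yields a barrier in electronic energy above the complex of the two partners at ωB97M-V/def2-TZVP//B3LYP-D3(BJ)/def2-SVP in the gas phase that comes to 22.2 kcal/mol. Regarding the height, the blind forecast of 32.0 kcal/mol for the barrier in electronic energy above the complex of the two partners at B3LYP-D3(BJ)/def2-SVP in the gas phase lies 16.3 kcal/mol over the calculated value.

Where does the top lie along the path? The transition state lies at 37% of the stretch of the path in which the bonds change. The blind forecast that the transition state would be late does not hold: judged by how far the bond changes have come, the transition state is central.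

How do the two bonds to H3 relate to each other? The computed bond orders show that along the path H3-N5 and O3-H3 change together. On the relation of the hydrogen transfer to the heavy-atom bond, the blind forecast that N9-C6 would change before O3-H3 along the path stays open: the calculation does not settle it. For the form of the path as a whole, the forecast that the path would run in two stages does not hold: the path has a single stage.

What remains to look at is the product end, where the contact between N9 and C6 and the position of H3 between its two neighbours can be read once again: at 98% of the stretch of the path in which the bonds change the electronic energy at B3LYP-D3(BJ)/def2-SVP in the gas phase is 10.8 kcal/mol above the complex of the two partners, with N9-C6 at 1.66 Å (bond order 0.73), H3-N5 at 1.03 Å (0.84), O3-H3 at 1.94 Å (0.07).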